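On the left of `CC(C)[C@@H:5]1[C:8](=O)[CH:4]=[C:2]1Cl>>CC(C)/[CH:5]=[C:2](\Cl)[CH:4]=[C:8]=O` stands a four-membered ring of C5, C8, C4 and C2. C5 carries an isopropyl group and one hydrogen, and it is a stereocentre as drawn. Its ring neighbours are the carbonyl carbon C8 and the chlorine-bearing C2. C4 carries one hydrogen and lies between C8 and C2.

What must change to reach the open chain on the right? C8-C5 breaks, and the ring opens at that bond. C2-C5 rises to a double bond. C8-C4 rises to a double bond. C4-C2 drops to a single bond. The chlorine stays on C2, the oxygen stays on C8, and the isopropyl group stays on C5, which is no longer a stereocentre.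

As drawn, from left to right, this step is an electrocyclic ring opening of a cyclobutenone to a vinylketene.

Where does the geometry of this step come from? The saddle point and the minima on both sides were optimised at B3LYP-D3(BJ)/def2-SVP, and every other level here is a single point on those geometries.

How high is the barrier of this one saddle point at each level? The level is B3LYP-D3(BJ)/def2-SVP in the gas phase and the energies are given in electronic energy, unless something else is named; a barrier is counted from the minimum at the reactant end of the path. For the opening of the ring, with the saddle point and the minima on both sides kept as optimised at B3LYP-D3(BJ)/def2-SVP, the barrier in electronic energy above the minimum at the reactant end of the path in the gas phase comes to 23.3 kcal/mol at B3LYP-D3(BJ)/def2-SVP, 23.2 kcal/mol at B3LYP/6-31G(d), 24.4 kcal/mol at PBE0-D3(BJ)/def2-TZVP, 26.4 kcal/mol at ωB97M-V/def2-TZVP, 27.0 kcal/mol at ωB97X-D/6-311+G(d,p) and 28.4 kcal/mol at ωB97X-D/def2-SVP.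

Where do the two ends of the path lie relative to each other? The optimised minima give a -0.9 kcal/mol reaction energy in electronic energy between the minima at the two ends of the path at B3LYP-D3(BJ)/def2-SVP in the gas phase. Next in the row stands a -0.7 kcal/mol reaction energy in electronic energy between the minima at the two ends of the path at B3LYP/6-31G(d)//B3LYP-D3(BJ)/def2-SVP in the gas phase. Then come a 1.7 kcal/mol reaction energy in electronic energy between the minima at the two ends of the path at PBE0-D3(BJ)/def2-TZVP//B3LYP-D3(BJ)/def2-SVP in the gas phase and a 0.3 kcal/mol reaction energy in electronic energy between the minima at the two ends of the path at ωB97M-V/def2-TZVP//B3LYP-D3(BJ)/def2-SVP in the gas phase. The row closes with a 1.5 kcal/mol reaction energy in electronic energy between the minima at the two ends of the path at ωB97X-D/6-311+G(d,p)//B3LYP-D3(BJ)/def2-SVP in the gas phase and a 3.4 kcal/mol reaction energy in electronic energy between the minima at the two ends of the path at ωB97X-D/def2-SVP//B3LYP-D3(BJ)/def2-SVP in the gas phase.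

One question remains: how large is the shift of the barrier at each level, set against the geometry's own level? In electronic energy in the gas phase, the change from B3LYP-D3(BJ)/def2-SVP to B3LYP/6-31G(d)//B3LYP-D3(BJ)/def2-SVP moves the barrier, counted from the minimum at the reactant end of the path, by 0.1 kcal/mol, which counts as about the same. Taking the next level in the row, in electronic energy in the gas phase, the change from B3LYP-D3(BJ)/def2-SVP to PBE0-D3(BJ)/def2-TZVP//B3LYP-D3(BJ)/def2-SVP raises the barrier, counted from the minimum at the reactant end of the path, by 1.1 kcal/mol. For the level after that, in electronic energy in the gas phase, the change from B3LYP-D3(BJ)/def2-SVP to ωB97M-V/def2-TZVP//B3LYP-D3(BJ)/def2-SVP raises the barrier, counted from the minimum at the reactant end of the path, by 3.1 kcal/mol. With the first of the remaining two levels, in electronic energy in the gas phase, the change from B3LYP-D3(BJ)/def2-SVP to ωB97X-D/6-311+G(d,p)//B3LYP-D3(BJ)/def2-SVP raises the barrier, counted from the minimum at the reactant end of the path, by 3.7 kcal/mol. At the end of the row, in electronic energy in the gas phase, the change from B3LYP-D3(BJ)/def2-SVP to ωB97X-D/def2-SVP//B3LYP-D3(BJ)/def2-SVP raises the barrier, counted from the minimum at the reactant end of the path, by 5.1 kcal/mol.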